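What does it cost this open-chain molecule to close its ring, and where between the two ends of the path does the transition state stand? The step reads `CC[C:9]#[N+:8][CH-:1]/[C:6](C)=[N:2]/c1ccc(F)cc1>>CC[c:9]1[n:8][cH:1][c:6](C)[n:2]1-c1ccc(F)cc1`. The step drawn here, read from left to right, is a ring closure of a C-imidoyl nitrile ylide to an imidazole.

One bond forms as drawn, C9-N2. C9 carries the ethyl group and is triply bonded to N8, the atom with the formal positive charge. C1, a CH carbon with the formal negative charge, joins N8 to C6. C6 carries the methyl group and is doubly bonded to N2, and N2 carries the fluorophenyl group. The product ring has five atoms, with the ethyl group on C9, the methyl group on C6 and the aryl group on N2.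

The drawing leaves several things open. How long is C9-N2 at the transition state? How far have the bonds of the ring changed there? Does charge pass between C9 and N2 on the way?

The optimised structures have C9-N2 measuring 2.66 Å at the transition state and C9-N2 measuring 1.39 Å at the product end of the path. By bond order is meant the Wiberg bond order in the IAO basis, by charge the IAO charge, at B3LYP-D3(BJ)/def2-SVP. C9-N2 has covered 7% of the way to its product bond order at the transition state, and the saddle point has C9-N2 with a bond order of 0.15. Elsewhere in the ring the same structure has C1-C6 with a bond order of 1.18, C9-N8 with a bond order of 2.12 and C6-N2 with a bond order of 1.64.

Turning to the charges, the carbon end of the new bond has C9 with a charge of 0.04 e at the reactant end of the path and C9 with a charge of 0.10 e at the transition state. The nitrogen end has N2 with a charge of -0.33 e at the reactant end of the path and N2 with a charge of -0.33 e at the transition state. The transition state is early.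

How high is the barrier, and where does the step end? Unless the sentence names something else, read every energy as electronic energy at ωB97M-V/def2-TZVP on geometries from B3LYP-D3(BJ)/def2-SVP in the gas phase and every barrier as measured from the minimum at the reactant end of the path. The calculation gives a 0.7 kcal/mol barrier at ωB97M-V/def2-TZVP//B3LYP-D3(BJ)/def2-SVP in the gas phase, in electronic energy, above the minimum at the reactant end of the path. The step closes with a reaction energy of -63.2 kcal/mol at ωB97M-V/def2-TZVP//B3LYP-D3(BJ)/def2-SVP in the gas phase, in electronic energy, between the minima at the two ends of the path.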